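Bonds to make and break in `CC(=O)N(C)[C:8](=[CH2:6])[N-:1][N+:9]#[C:2]C>>CC(=O)N(C)[C:8]1=[N:1][N:9]=[C:2](C)[CH2:6]1`: C2-C6 is the one bond to make, and none is drawn as broken. The step drawn here, read from left to right, is a 1,5-electrocyclisation of an N-vinyl nitrile imine.

Reactant, read along the labels. C6 is a methylene end with two hydrogens, double-bonded to C8. C8 carries the amide nitrogen, and that nitrogen bears a methyl group and an acetyl group. C8 is also single-bonded to N1, which holds the formal negative charge. N1 is joined to N9, which holds the formal positive charge. N9 is triple-bonded to C2, and C2 carries a methyl group. So C6, C8, N1, N9 and C2 stand in an unbranched row of five atoms, with C6 at one end and C2 at the other.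

Now the changes, as drawn. C2-C6 forms between the two ends of that row, so a ring closes. C2-N9 drops from a triple to a double bond. C8-C6 drops to a single bond. N1-C8 rises to a double bond. N1-N9 is drawn as a single bond on both sides of the arrow. The amide nitrogen, its methyl group and the acetyl group are drawn the same on both sides as well.

New in the product is a five-membered ring of C8, N1, N9, C2 and C6, with no formal charge on N1 or N9. C6 is now a ring methylene bonded to C2 and C8 and keeps its two hydrogens, C2 keeps its methyl group, and C8 keeps the amide nitrogen.

Both barriers count from the reactant at its lowest located minimum, at B3LYP-D3(BJ)/def2-SVP, with geometries and harmonic frequencies of that level, as an ideal gas at 298.15 K and 1 atm; in this class one molecule passes through the saddle point. From electronic to Gibbs free energy a barrier adds three changes: zero-point energy, thermal enthalpy, and entropy times minus the temperature. A correction of +1.6 kcal/mol leads from 16.2 kcal/mol in electronic energy to 17.8 kcal/mol in free energy. The entropy term alone comes to +2.7 kcal/mol: a single molecule keeps its translation and nearly all its rotation on the way to the saddle point. In the 99 reactions counted for this class the median correction is +0.7 kcal/mol, four in five from -0.1 kcal/mol to +1.2 kcal/mol; here it lies over that range. What to try on a further reaction of the class: add 0.7 kcal/mol, allow a margin of 0.8 kcal/mol; at least four cases in five stayed inside that. Here: 16.9 kcal/mol by the sum, 17.8 kcal/mol by the calculation: 0.9 kcal/mol apart, outside the margin.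

How often such an estimate holds was counted on some computed cases of the class; for further cases it may hold less often.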